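`Fc1cccc([N:1]=[N+:6]=[N-:3])c1.O=C(C(F)(F)F)[CH:8]=[CH2:4]`

What the drawings give comes first. On one partner the azide chain runs N1, N6, N3. N1 carries a phenyl ring with a fluorine atom meta to the chain, N6 bears the formal positive charge, and N3, the terminal atom, bears the formal negative charge. On the other partner C8 and C4 make up the double bond. C8 holds one hydrogen and a carbonyl group whose carbon also carries a trifluoromethyl group, and C4 is a methylene end. The reaction as drawn is `Fc1cccc([N:1]=[N+:6]=[N-:3])c1.O=C(C(F)(F)F)[CH:8]=[CH2:4]>>O=C(C(F)(F)F)[C@H:8]1[N:1](c2cccc(F)c2)[N:6]=[N:3][CH2:4]1`. As drawn, from left to right, this step is a 1,3-dipolar cycloaddition of an azide to an alkene.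

Across the arrow, N1 is bonded to C8 and N3 to C4, so N1-C8 and N3-C4 are the two new bonds. The drawn product holds a ring of five atoms. In it, C8-C4 drops to a single bond and N1-N6 drops to a single bond, while the fluorinated ring stays on N1 and the carbonyl group stays on C8.

The atoms to watch along the path are N1 and C8 on one side, N3 and C4 on the other. For all that comes, energies are given in electronic energy at B3LYP-D3(BJ)/def2-SVP in the gas phase and a barrier is counted from the complex of the two partners, unless something else is named. By bond order is meant the Wiberg bond order in the IAO basis, by charge the IAO charge. In the calculation, at 25% of the stretch of the path in which the bonds change, the electronic energy at B3LYP-D3(BJ)/def2-SVP in the gas phase is 13.4 kcal/mol above the complex of the two partners, with N1-C8 at 2.39 Å (bond order 0.12), N3-C4 at 2.25 Å (0.20). Along the path the bonds change in one stage.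

Where does the transition state lie? The transition state comes at 46% of the stretch of the path in which the bonds change.

How high does the transition state stand? The calculation gives a 17.5 kcal/mol barrier above the complex of the two partners, in electronic energy at B3LYP-D3(BJ)/def2-SVP in the gas phase. Beside it stands a 22.0 kcal/mol barrier above the complex of the two partners, in electronic energy at ωB97M-V/def2-TZVP//B3LYP-D3(BJ)/def2-SVP in the gas phase.

How far have the two forming bonds come at that point? At the transition state the two forming bonds stand, on average, at 39% of their change in bond order; under 40% counts as early and over 60% as late, so it is early; the per cent of the stretch measures something else, the place on the way. The optimised transition state has the reacting atoms in a ring of five atoms, and it is s-trans: the non-reacting carbonyl group on C8 has its oxygen on the side of its bond to C8 away from the double bond C8-C4.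

The pair to read again is N1-C8 and N3-C4. Next on the path, at 97% of the stretch of the path in which the bonds change, the electronic energy at B3LYP-D3(BJ)/def2-SVP in the gas phase is 6.3 kcal/mol below the complex of the two partners, with N1-C8 at 1.61 Å (bond order 0.86), N3-C4 at 1.49 Å (0.97). The path goes on beyond the point at 97% of that stretch: the energy there is still 9.4 kcal/mol above the minimum at the product end of the path. For the step as a whole, the calculation finds a reaction energy of -15.7 kcal/mol between the minima at the two ends of the path, in electronic energy at B3LYP-D3(BJ)/def2-SVP in the gas phase.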